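The bonds to make and break are read off the reaction as drawn, `CO/[CH:1]=[C:2](F)/[CH:5]=[CH:11]\[CH:3]=[CH:8]/[CH3:6]>>CO[CH2:1]/[C:2](F)=[CH:5]\[CH:11]=[CH:3]/[CH:8]=[CH2:6]`: H6-C1 forms and H6-C6 breaks. Hydrogen H6 starts on the methyl end C6 of a chain of seven carbons and has to arrive on C1, the opposite end, which carries the methoxy group. Fluorine stands on C2. Between the two ends the double bonds have to move along the chain: C6-C8 rises to a double bond, C8-C3 drops to a single bond, C3-C11 rises to a double bond, C11-C5 drops to a single bond, C5-C2 rises to a double bond and C2-C1 drops to a single bond. As drawn, from left to right, this step is a [1,7]-sigmatropic hydrogen shift.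

How high is the barrier of this shift, and how many numbers can one saddle point carry under that name? Which kind of energy and which level stand behind each of them? The level is ωB97M-V/def2-TZVP//B3LYP-D3(BJ)/def2-SVP in the gas phase and the energies are given in electronic energy, unless something else is named; a barrier is counted from the reactant at its lowest located minimum. The calculation gives a 29.3 kcal/mol barrier in electronic energy above the reactant at its lowest located minimum at ωB97M-V/def2-TZVP//B3LYP-D3(BJ)/def2-SVP in the gas phase as the starting figure. Taking in zero-point energy, the step shows a 26.4 kcal/mol barrier in electronic energy with zero-point energy above the reactant at its lowest located minimum at ωB97M-V/def2-TZVP//B3LYP-D3(BJ)/def2-SVP in the gas phase. The enthalpy counterpart is a 25.5 kcal/mol barrier in enthalpy above the reactant at its lowest located minimum at ωB97M-V/def2-TZVP//B3LYP-D3(BJ)/def2-SVP in the gas phase. Free energy comes next, with a 28.4 kcal/mol barrier in free energy (harmonic, 1 atm) above the reactant at its lowest located minimum at ωB97M-V/def2-TZVP//B3LYP-D3(BJ)/def2-SVP in the gas phase. Treating the low modes after Grimme, the same saddle point has a 27.6 kcal/mol barrier in free energy (low modes after Grimme, 1 atm) above the reactant at its lowest located minimum at ωB97M-V/def2-TZVP//B3LYP-D3(BJ)/def2-SVP in the gas phase. The standard state of a free energy for a dissolved species is the fixed reference concentration assigned to that species. With the standard state switched, the harmonic treatment has a 28.4 kcal/mol barrier in free energy (harmonic, 1 M) above the reactant at its lowest located minimum at ωB97M-V/def2-TZVP//B3LYP-D3(BJ)/def2-SVP in the gas phase. The low-mode treatment then has a 27.6 kcal/mol barrier in free energy (low modes after Grimme, 1 M) above the reactant at its lowest located minimum at ωB97M-V/def2-TZVP//B3LYP-D3(BJ)/def2-SVP in the gas phase.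

The passage between kinds of energy can also be followed at the level of the geometries. Going from electronic energy to electronic energy with zero-point energy at B3LYP-D3(BJ)/def2-SVP in the gas phase lowers the barrier, counted from the reactant at its lowest located minimum, by 2.9 kcal/mol, and going from electronic energy to enthalpy at B3LYP-D3(BJ)/def2-SVP in the gas phase lowers the barrier, counted from the reactant at its lowest located minimum, by 3.8 kcal/mol. For free energy, going from electronic energy to free energy (harmonic, 1 atm) at B3LYP-D3(BJ)/def2-SVP in the gas phase moves the barrier, counted from the reactant at its lowest located minimum, by 0.9 kcal/mol, which counts as about the same, and going from electronic energy to free energy (low modes after Grimme, 1 atm) at B3LYP-D3(BJ)/def2-SVP in the gas phase lowers the barrier, counted from the reactant at its lowest located minimum, by 1.7 kcal/mol.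

Which numbers appear when the geometries stay and the electronic energy is taken from other levels? Keeping the structures of the saddle point and of the minima on both sides as B3LYP-D3(BJ)/def2-SVP gave them, the barrier in electronic energy above the reactant at its lowest located minimum in the gas phase is 25.7 kcal/mol at B3LYP-D3(BJ)/def2-SVP, 24.0 kcal/mol at PBE0-D3(BJ)/def2-SVP, 27.1 kcal/mol at ωB97X-D/def2-TZVP and 29.3 kcal/mol at ωB97M-V/def2-TZVP. Going from B3LYP-D3(BJ)/def2-SVP to PBE0-D3(BJ)/def2-SVP//B3LYP-D3(BJ)/def2-SVP, in electronic energy in the gas phase, lowers the barrier, counted from the reactant at its lowest located minimum, by 1.7 kcal/mol. Going from B3LYP-D3(BJ)/def2-SVP to ωB97X-D/def2-TZVP//B3LYP-D3(BJ)/def2-SVP, in electronic energy in the gas phase, raises the barrier, counted from the reactant at its lowest located minimum, by 1.4 kcal/mol.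

Where does the step lead? The path closes on a 5.0 kcal/mol reaction energy in electronic energy between the minima at the two ends of the path at B3LYP-D3(BJ)/def2-SVP in the gas phase. The step carries a 3.4 kcal/mol reaction energy in electronic energy between the minima at the two ends of the path at ωB97M-V/def2-TZVP//B3LYP-D3(BJ)/def2-SVP in the gas phase.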